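`C[C:2](=O)[C:4](C)(C)[C:9]#[CH:1]`

In the reactant a ketone and a terminal alkyne meet at one quaternary carbon: C4 bears two methyl groups, the acetyl group through its carbonyl carbon C2, and the alkyne carbon C9. The carbonyl carbon C2 bears a methyl group and the oxygen, and the alkyne end C1 bears one hydrogen. The reaction as drawn is `C[C:2](=O)[C:4](C)(C)[C:9]#[CH:1]>>C[C:2](=O)[CH:1]=[C:9]=[C:4](C)C`. A class means here the same pattern of bonds that form, break or change their order, between the same elements; its members are steps of two public data sets, computed anew. C4 carries no hydrogen, and C2 and C9 stand on either side of it. C1 and C2 are unbonded in the reactant, with C4 and C9 lying between them along the chain. Neither molecule as drawn holds a ring. Between the two structures one bond forms and one breaks. C2-C1 forms, joining the carbonyl carbon to the alkyne end. C4-C2 breaks, detaching the acetyl group from the quaternary carbon. The acetyl group thus passes from C4 to C1, and its carbon-oxygen double bond and its methyl group stand in both structures. Two further bonds change their order: C4-C9 rises to a double bond, and C9-C1 drops from a triple to a double bond. At the saddle point the reacting atoms C1, C2, C4 and C9 form a ring of four atoms. The product is an allene, `C[C:2](=O)[CH:1]=[C:9]=[C:4](C)C`, whose two adjacent double bonds are new: C1 now bears the acetyl group and its hydrogen, C9 bears its two double bonds and nothing else, and C4 bears two methyl groups. C2 now bears C1 in the place of C4.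

Gas phase, electronic energies, barriers from the minimum at the reactant end of the path; the geometries come from B3LYP-D3(BJ)/def2-SVP. This step's barrier reads 57.3 kcal/mol at M06-2X/def2-TZVP and 58.9 kcal/mol at ωB97M-V/def2-TZVP, a move by +1.6 kcal/mol. In its class, 32 steps computed alike, the same change comes to +1.2 kcal/mol in the median and to between -1.4 kcal/mol and +1.7 kcal/mol in eight of ten: this step lies inside that span. What to allow for on a next step of this class computed alike: 2.6 kcal/mol around the barrier at M06-2X/def2-TZVP with the class's median added, as in eight of ten or more of these steps. For this step too the sum came within the allowance: 58.5 kcal/mol, 0.4 kcal/mol from its barrier at ωB97M-V/def2-TZVP; without the median added the miss is 1.6 kcal/mol; this step is itself among the 32 steps counted.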